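`FC(F)(F)[CH:9]=[CH2:2].C1CCC([C:1](=[O:7])[O:10][OH:6])C1`

If we exchange the group on C1 and touch nothing else, what goes with the barrier at the two carbons that receive O6?

Let us draw the step for the cyclopentyl member on the board: `FC(F)(F)[CH:9]=[CH2:2].C1CCC([C:1](=[O:7])[O:10][OH:6])C1>>FC(F)(F)[C@H:9]1[CH2:2][O:6]1.C1CCC([C:1]([OH:7])=[O:10])C1`. The alkene `[CH2:2]=[CH:9]C(F)(F)F` is the same in both reactions. The other reactant is `[O:7]=[C:1]([O:10][OH:6])C1CCCC1`, with a cyclopentyl group on C1, or `[O:7]=[C:1]([O:10][OH:6])c1cc(F)cc(F)c1`, with a 3,5-difluorophenyl group on C1. Reading the drawing, O6 bears H6 and is bonded to O10. In the step, C2-O6 and C9-O6 form, O6-O10 breaks, O6-H6 breaks and H6-O7 forms. The product `FC(F)(F)[C@H]1CO1` has a three-membered ring.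

The varied group stands on C1, an atom that forms and breaks none of the drawn bonds. C1 is bonded to O7 and O10, and each of those two atoms holds a bond that forms or breaks. From C1 we reach C2 and C9 through O10 and O6.

Does the barrier move at all, and in which direction? For the whole discussion, energies are given in electronic energy at ωB97M-V/def2-TZVP//B3LYP-D3(BJ)/def2-SVP in the gas phase and a barrier is counted from the separated molecules, unless something else is named. In the calculation, from the cyclopentyl member to the 3,5-difluorophenyl member the barrier in electronic energy above the separated molecules at ωB97M-V/def2-TZVP//B3LYP-D3(BJ)/def2-SVP in the gas phase goes down by 3.1 kcal/mol, from 31.2 kcal/mol to 28.1 kcal/mol.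

Now we put the two transition states side by side. For what we say about them, the bond orders are of Wiberg's kind, in the IAO basis and the charges are IAO charges, at B3LYP-D3(BJ)/def2-SVP. We start beside C1, at O6-O10 and at the hydrogen travelling between O6 and O7. What differs there? The two members are about the same in the share of its change in bond order that H6-O7 has made, the share of its change in bond order that O6-H6 has made, the share of its change in bond order that O6-O10 has made, the charge on O6, the charge on H6, the charge on O10 and the charge on O7, all at the transition state.

We walk across O6 to the alkene. How far has C2-O6 come in each member? The share of its change in bond order that C2-O6 has made at the transition state of the cyclopentyl member, 47%, is larger than that at the transition state of the 3,5-difluorophenyl member, 36%. And C9-O6? The share of its change in bond order that C9-O6 has made at the transition state of the 3,5-difluorophenyl member, 41%, is larger than that at the transition state of the cyclopentyl member, 33%.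

How do the bonds at O6 stand against each other inside each member? Around O6, O6-O10 and C2-O6 are about equally far along at the transition state of the cyclopentyl member, and at the transition state of the cyclopentyl member, C9-O6 is further along than O6-H6. Turning to the other member, at the transition state of the 3,5-difluorophenyl member, O6-H6 is less advanced than C9-O6, and at the transition state of the 3,5-difluorophenyl member, H6-O7 is less advanced than O6-O10.

Where do these structures stand on the path? The transition state is early in both members. And where does the step end? In the calculation, the reaction energy in electronic energy between the separate, relaxed molecules of the two sides at ωB97M-V/def2-TZVP//B3LYP-D3(BJ)/def2-SVP in the gas phase for the cyclopentyl member, -47.5 kcal/mol, is higher than that for the 3,5-difluorophenyl member, -49.3 kcal/mol. One pair of barriers remains to set beside the opening pair: the barrier in electronic energy above the separated molecules at B3LYP-D3(BJ)/def2-SVP in the gas phase for the cyclopentyl member, 18.6 kcal/mol, is higher than that for the 3,5-difluorophenyl member, 17.0 kcal/mol.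

That leaves the charges on the carbons that receive O6. At C2, the charge on C2 at the transition state of the cyclopentyl member, -0.14 e, is more positive than that at the transition state of the 3,5-difluorophenyl member, -0.18 e. At C9, the charge on C9 at the transition state of the 3,5-difluorophenyl member, -0.07 e, is more positive than that at the transition state of the cyclopentyl member, -0.12 e.

Does the charge on C9 at the transition state go along with the barrier in this pair?

In this pair the lower barrier in electronic energy above the separated molecules at ωB97M-V/def2-TZVP//B3LYP-D3(BJ)/def2-SVP in the gas phase goes with the less negative charge on C9 at the transition state.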